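`C[CH:1]=[O:8].C[C:7](C)=[CH:3]N`

Four reacting atoms make up the ring at the saddle point, C1, O8, C7 and C3, and the board carries the whole step: `C[CH:1]=[O:8].C[C:7](C)=[CH:3]N>>C[CH:1]1[O:8][C:7](C)(C)[CH:3]1N`. On the left stands the aldehyde `C[CH:1]=[O:8]`, with its carbon C1 double-bonded to O8 and carrying one methyl group. Beside it stands the alkene `C[C:7](C)=[CH:3]N`: C7 carries two methyl groups, and C3 carries the amino group. Two bonds form, C3-C1 and C7-O8. C7-C3 drops to a single bond, and C1-O8 drops to a single bond. The product `C[CH:1]1[O:8][C:7](C)(C)[CH:3]1N` keeps the amino group on C3 and both methyl groups on C7.

We optimise the saddle point and the minima on both sides at B3LYP-D3(BJ)/def2-SVP; every other level here is a single point on those geometries. How high does this saddle point stand above the two separated molecules? How far does that number differ from one level to the next, and what part does the dispersion term play in it?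

The level is B3LYP-D3(BJ)/def2-SVP in the gas phase and the energies are given in electronic energy, unless something else is named; a barrier is counted from the separated molecules. For our saddle point the calculation finds a barrier of 48.1 kcal/mol in electronic energy above the separated molecules at B3LYP-D3(BJ)/def2-SVP in the gas phase. Now we take the first single point, which brings us to a barrier of 54.7 kcal/mol in electronic energy above the separated molecules at B3LYP/def2-SVP//B3LYP-D3(BJ)/def2-SVP in the gas phase. What, then, does the dispersion term do to this number? At B3LYP-D3(BJ)/def2-SVP, in electronic energy, the D3(BJ) dispersion term lowers the barrier, counted from the separated molecules, by 6.6 kcal/mol. We turn to the other functional on the board, with its own basis set, and there we arrive at a barrier of 51.1 kcal/mol in electronic energy above the separated molecules at M06-2X/def2-TZVP//B3LYP-D3(BJ)/def2-SVP in the gas phase. And how does that stand against the level of the geometry? Going from B3LYP-D3(BJ)/def2-SVP to M06-2X/def2-TZVP//B3LYP-D3(BJ)/def2-SVP, in electronic energy in the gas phase, raises the barrier, counted from the separated molecules, by 3.1 kcal/mol.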